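`COC(=O)[N:7]=[N+:3]=[N-:2].C/[CH:4]=[CH:5]/C1OCCO1`

The bonds of this step change within a ring of five atoms at the saddle point, N7, N3, N2, C4 and C5, and the reaction as drawn is `COC(=O)[N:7]=[N+:3]=[N-:2].C/[CH:4]=[CH:5]/C1OCCO1>>COC(=O)[N:7]1[N:3]=[N:2][C@@H:4](C)[C@@H:5]1C1OCCO1`. The azide `COC(=O)[N:7]=[N+:3]=[N-:2]` carries the ester group on N7, and its terminal nitrogen is N2. The alkene `C/[CH:4]=[CH:5]/C1OCCO1` has a methyl group on C4 and a ring with two oxygen atoms on C5. Two new bonds join the molecules: N7-C5 forms and N2-C4 forms. In the same step, C5-C4 drops to a single bond and N7-N3 drops to a single bond. The step drawn here, read from left to right, is a 1,3-dipolar cycloaddition of an azide to an alkene.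

Which level supplied the structures? The saddle point and the minima on both sides were optimised at B3LYP-D3(BJ)/def2-SVP in the gas phase. Every other level here is a single point on those structures. That leaves three questions. How high is the barrier at each level? What is the reaction energy at each? How far does each barrier lie from the one at the geometry's own level?

The barrier comes first, and the natural place to begin is the geometry's own level. Unless something else is named, an energy here is an electronic energy at B3LYP-D3(BJ)/def2-SVP in the gas phase and a barrier is counted from the separated molecules. The calculation arrives at a barrier that comes to 13.2 kcal/mol above the separated molecules, in electronic energy at B3LYP-D3(BJ)/def2-SVP in the gas phase.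

What do the single points make of this saddle point? First comes a barrier that comes to 22.1 kcal/mol above the separated molecules, in electronic energy at B3LYP/def2-SVP//B3LYP-D3(BJ)/def2-SVP in the gas phase. The next level, on the same basis set, brings a barrier that comes to 13.9 kcal/mol above the separated molecules, in electronic energy at PBE0-D3(BJ)/def2-SVP//B3LYP-D3(BJ)/def2-SVP in the gas phase. A third level on that basis set yields a barrier that comes to 18.5 kcal/mol above the separated molecules, in electronic energy at ωB97X-D/def2-SVP//B3LYP-D3(BJ)/def2-SVP in the gas phase. Its partner with a different basis set gives a barrier that comes to 20.3 kcal/mol above the separated molecules, in electronic energy at ωB97X-D/6-311+G(d,p)//B3LYP-D3(BJ)/def2-SVP in the gas phase. The series closes with a level that differs in both names, at a barrier that comes to 21.1 kcal/mol above the separated molecules, in electronic energy at ωB97M-V/def2-TZVP//B3LYP-D3(BJ)/def2-SVP in the gas phase.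

Now the two ends of the step, in the same order of levels. The geometry's own level has a reaction energy that comes to -32.0 kcal/mol between the separate, relaxed molecules of the two sides, in electronic energy at B3LYP-D3(BJ)/def2-SVP in the gas phase. The first single point has a reaction energy that comes to -24.1 kcal/mol between the separate, relaxed molecules of the two sides, in electronic energy at B3LYP/def2-SVP//B3LYP-D3(BJ)/def2-SVP in the gas phase. Next comes a reaction energy that comes to -39.1 kcal/mol between the separate, relaxed molecules of the two sides, in electronic energy at PBE0-D3(BJ)/def2-SVP//B3LYP-D3(BJ)/def2-SVP in the gas phase. The third level yields a reaction energy that comes to -38.3 kcal/mol between the separate, relaxed molecules of the two sides, in electronic energy at ωB97X-D/def2-SVP//B3LYP-D3(BJ)/def2-SVP in the gas phase. Its partner with a different basis set gives a reaction energy that comes to -34.5 kcal/mol between the separate, relaxed molecules of the two sides, in electronic energy at ωB97X-D/6-311+G(d,p)//B3LYP-D3(BJ)/def2-SVP in the gas phase. The series closes with a reaction energy that comes to -33.8 kcal/mol between the separate, relaxed molecules of the two sides, in electronic energy at ωB97M-V/def2-TZVP//B3LYP-D3(BJ)/def2-SVP in the gas phase.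

How far does each barrier lie from the one at the geometry's own level? Taking the first single point, in electronic energy in the gas phase, the change from B3LYP-D3(BJ)/def2-SVP to B3LYP/def2-SVP//B3LYP-D3(BJ)/def2-SVP raises the barrier, counted from the separated molecules, by 8.9 kcal/mol. For the next level, in electronic energy in the gas phase, the change from B3LYP-D3(BJ)/def2-SVP to PBE0-D3(BJ)/def2-SVP//B3LYP-D3(BJ)/def2-SVP moves the barrier, counted from the separated molecules, by 0.7 kcal/mol: the two values count as about the same. At the third, in electronic energy in the gas phase, the change from B3LYP-D3(BJ)/def2-SVP to ωB97X-D/def2-SVP//B3LYP-D3(BJ)/def2-SVP raises the barrier, counted from the separated molecules, by 5.3 kcal/mol. With the different basis set, in electronic energy in the gas phase, the change from B3LYP-D3(BJ)/def2-SVP to ωB97X-D/6-311+G(d,p)//B3LYP-D3(BJ)/def2-SVP raises the barrier, counted from the separated molecules, by 7.1 kcal/mol. Finally, in electronic energy in the gas phase, the change from B3LYP-D3(BJ)/def2-SVP to ωB97M-V/def2-TZVP//B3LYP-D3(BJ)/def2-SVP raises the barrier, counted from the separated molecules, by 7.9 kcal/mol.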